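`C[Se:7]c1cccnc1.C[C:8](=[O:5])[O:3][OH:1]`

Let us start with what you can read off the drawing. In the selenide, Se7 carries a methyl group and a pyridine ring. In the peracid, C8 carries a methyl group, a double bond to O5 and a single bond to O3. O3 is bonded to O1, and O1 carries H1. Neither molecule carries a formal charge as drawn.

Here is the reaction as drawn, with the reacting atoms labelled: `C[Se:7]c1cccnc1.C[C:8](=[O:5])[O:3][OH:1]>>C[Se@@:7](c1cccnc1)=[O:1].C[C:8]([OH:5])=[O:3]`. The step drawn here, read from left to right, is an oxidation of a selenide to the selenoxide by a peracid.

On the left O1 sits between O3 and H1; on the right it is doubly bonded to Se7. Se7-O1 is a new bond and O1-O3 breaks. H1 ends up on O5: H1-O5 is a new bond and O1-H1 breaks. Two bonds form, then, and two break. Around C8 the drawing shows a change as well: C8-O5 drops to a single bond and O3-C8 rises to a double bond.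

Two conventions will serve you along the way. Unless the sentence names something else, read every energy as electronic energy at B3LYP-D3(BJ)/def2-SVP in the gas phase and every barrier as measured from the complex of the two partners. By bond order is meant the Wiberg bond order in the IAO basis, by charge the IAO charge.

Now walk along the path from the reactant end, and keep your eye on O1, the atom shared by three of these bonds. Look at Se7-O1 and O1-O3 in particular: once 26% of the stretch of the path in which the bonds change lies behind, the electronic energy at B3LYP-D3(BJ)/def2-SVP in the gas phase has come to 12.7 kcal/mol above the complex of the two partners; Se7-O1 measures 2.39 Å (bond order 0.30), H1-O5 measures 1.73 Å (0.11), O1-H1 measures 1.00 Å (0.74), O1-O3 measures 1.69 Å (0.66).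

Where does the transition state lie? The transition state comes at 37% of the stretch of the path in which the bonds change. How high does it stand? The calculation gives a 13.2 kcal/mol barrier in electronic energy above the complex of the two partners at B3LYP-D3(BJ)/def2-SVP in the gas phase, and beside it stands a 21.1 kcal/mol barrier in electronic energy above the complex of the two partners at ωB97M-V/def2-TZVP//B3LYP-D3(BJ)/def2-SVP in the gas phase. How far have the four bonds come at that saddle point? The four forming and breaking bonds have made 24% of their change in bond order at the transition state, on average: by that measure (under 40% early, over 60% late) it is early; where it lies on the way, in per cent of the stretch, is another measure. Which has come further there, O1-O3 or H1-O5? O1-O3 is further along than H1-O5 at the transition state.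

Set O1-O3 beside O1-H1 in the next structure: once 50% of the stretch of the path in which the bonds change lies behind, the electronic energy at B3LYP-D3(BJ)/def2-SVP in the gas phase has come to 12.4 kcal/mol above the complex of the two partners; Se7-O1 measures 2.15 Å (bond order 0.56), H1-O5 measures 1.67 Å (0.15), O1-H1 measures 1.01 Å (0.71), O1-O3 measures 1.93 Å (0.40). At 50% of that stretch the path is not yet at its end: the energy there lies 44.2 kcal/mol above the minimum at the product end of the path. Next comes a reaction energy that comes to -31.8 kcal/mol in electronic energy between the minima at the two ends of the path at B3LYP-D3(BJ)/def2-SVP in the gas phase.

Do the bonds change together or one after the other? Along the path H1-O5 lags behind O1-O3, and along the path O1-H1 lags behind Se7-O1. What about the two bonds at H1? Along the path H1-O5 and O1-H1 change together.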